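Start with what is drawn, and only that: `CCC(=O)[N-:2][N+:7](C)=[CH2:4].N#CC[CH:6]=[CH2:3]>>CCC(=O)[N:2]1[N:7](C)[CH2:4][CH2:3][C@H:6]1CC#N`. N2 carries the propanoyl group and a formal negative charge. Its neighbour N7 carries a methyl group and a formal positive charge, and it is double-bonded to C4, a methylene end. In the alkene, C3 is the bare methylene end. C6 carries the cyanomethyl group, whose cyano group stands on the carbon next to C6. Two bonds form, C4-C3 and N2-C6, and they close a five-membered ring of N2, N7, C4, C3 and C6 in the product. C4-N7 drops to a single bond, and C3-C6 drops to a single bond.

As drawn, from left to right, this step is a 1,3-dipolar cycloaddition of an azomethine imine to an alkene.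

What has to be known before any barrier is quoted? To begin with, where the geometries came from. The saddle point, of endo shape, and the minima on both sides were optimised at B3LYP-D3(BJ)/def2-SVP in the gas phase, and every other level here is a single point on those geometries. Three questions stay open. How high is the barrier at the level of the geometries? What do the other levels give for this same saddle point? And how large is the gap between each of them and the geometries' own level?

Energies are given in electronic energy at B3LYP-D3(BJ)/def2-SVP in the gas phase and a barrier is counted from the separated molecules, unless something else is named. The optimised saddle point comes with a barrier of 4.7 kcal/mol at B3LYP-D3(BJ)/def2-SVP in the gas phase, in electronic energy, above the separated molecules. A sceptic asks at once what that figure looks like under another name. A single point with the same basis set gives a barrier of 14.5 kcal/mol at B3LYP/def2-SVP//B3LYP-D3(BJ)/def2-SVP in the gas phase, in electronic energy, above the separated molecules. Changing the basis set brings a barrier of 14.3 kcal/mol at B3LYP/6-31G(d)//B3LYP-D3(BJ)/def2-SVP in the gas phase, in electronic energy, above the separated molecules. The next level to ask is a different one again, and the calculation returns a barrier of 7.3 kcal/mol at PBE0-D3(BJ)/def2-TZVP//B3LYP-D3(BJ)/def2-SVP in the gas phase, in electronic energy, above the separated molecules. One more single point yields a barrier of 7.4 kcal/mol at ωB97X-D/def2-SVP//B3LYP-D3(BJ)/def2-SVP in the gas phase, in electronic energy, above the separated molecules.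

Is the energy of the whole step just as open to question? The geometries' own level gives a reaction energy of -52.6 kcal/mol at B3LYP-D3(BJ)/def2-SVP in the gas phase, in electronic energy, between the separate, relaxed molecules of the two sides. The two single points named first give a reaction energy of -43.3 kcal/mol at B3LYP/def2-SVP//B3LYP-D3(BJ)/def2-SVP in the gas phase, in electronic energy, between the separate, relaxed molecules of the two sides and a reaction energy of -43.5 kcal/mol at B3LYP/6-31G(d)//B3LYP-D3(BJ)/def2-SVP in the gas phase, in electronic energy, between the separate, relaxed molecules of the two sides. The remaining two give a reaction energy of -54.7 kcal/mol at PBE0-D3(BJ)/def2-TZVP//B3LYP-D3(BJ)/def2-SVP in the gas phase, in electronic energy, between the separate, relaxed molecules of the two sides and a reaction energy of -61.2 kcal/mol at ωB97X-D/def2-SVP//B3LYP-D3(BJ)/def2-SVP in the gas phase, in electronic energy, between the separate, relaxed molecules of the two sides.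

That leaves the third question, and it can be put to each level in turn, in the same order as the barriers. For the single point with the same basis set, going from B3LYP-D3(BJ)/def2-SVP to B3LYP/def2-SVP//B3LYP-D3(BJ)/def2-SVP, in electronic energy in the gas phase, raises the barrier, counted from the separated molecules, by 9.8 kcal/mol. With the basis set changed, going from B3LYP-D3(BJ)/def2-SVP to B3LYP/6-31G(d)//B3LYP-D3(BJ)/def2-SVP, in electronic energy in the gas phase, raises the barrier, counted from the separated molecules, by 9.6 kcal/mol (this shift includes the effect of dropping the dispersion correction). For the next level, going from B3LYP-D3(BJ)/def2-SVP to PBE0-D3(BJ)/def2-TZVP//B3LYP-D3(BJ)/def2-SVP, in electronic energy in the gas phase, raises the barrier, counted from the separated molecules, by 2.6 kcal/mol. And for the remaining one, going from B3LYP-D3(BJ)/def2-SVP to ωB97X-D/def2-SVP//B3LYP-D3(BJ)/def2-SVP, in electronic energy in the gas phase, raises the barrier, counted from the separated molecules, by 2.7 kcal/mol.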